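On the nitrile oxide `[O-:6][N+:3]#[C:5]Br`, a bromine atom sits on the carbon C5, and C5 is joined by a triple bond to N3, which carries a formal positive charge. N3 also bears the terminal oxygen O6, which carries a formal negative charge. In `COC(=O)[C:4](=[O:7])C(F)(F)F`, the reacting carbon C4 is double-bonded to the oxygen O7 and also bears a trifluoromethyl group and a methyl ester group, with the ester's own carbonyl carbon bonded directly to C4. With labels on the reacting atoms, the reaction is `Br[C:5]#[N+:3][O-:6].COC(=O)[C:4](C(F)(F)F)=[O:7]>>COC(=O)[C@:4]1(C(F)(F)F)[O:6][N:3]=[C:5](Br)[O:7]1`. As drawn, from left to right, this step is a 1,3-dipolar cycloaddition of a nitrile oxide to a carbonyl group. The three-atom component is the chain C5, N3, O6, and the two-atom component is the carbonyl unit C4 and O7. The ends of the chain, C5 and O6, are the atoms that take up new bonds. As drawn, the bromine-bearing carbon C5 pairs with the oxygen O7, so C5-O7 is a new bond. The oxygen O6 pairs with the carbon C4, so O6-C4 is a new bond as well. C5-N3 drops from a triple to a double bond, and O7-C4 drops to a single bond. The product `COC(=O)[C@:4]1(C(F)(F)F)[O:6][N:3]=[C:5](Br)[O:7]1` contains a new five-membered ring made up of C4, O6, N3, C5 and O7, and the formal charges on N3 and O6 are gone. In this ring, C5 bears the bromine atom and is double-bonded to N3. C4 now bears the two ring oxygens, the trifluoromethyl group and the methyl ester group, and it is drawn as a stereocentre. On geometries from B3LYP-D3(BJ)/def2-SVP throughout: electronic energies in the gas phase, with barriers from the separated molecules. +2.5 kcal/mol: by so much this step's barrier moves from B3LYP-D3(BJ)/def2-SVP, 2.5 kcal/mol, to B3LYP-D3(BJ)/def2-TZVP, 5.0 kcal/mol. For that change the class's median is +2.7 kcal/mol over 47 steps computed alike; eight of ten lie between +1.5 kcal/mol and +3.6 kcal/mol; this step lies inside that span. In eight of ten or more of these steps the class's median, added to the barrier at B3LYP-D3(BJ)/def2-SVP, gave the barrier at B3LYP-D3(BJ)/def2-TZVP to within 1.2 kcal/mol: on a next step of the class computed alike allow for that much. On this step itself 2.5 kcal/mol with the median added gives 5.2 kcal/mol, 0.2 kcal/mol from the 5.0 kcal/mol at B3LYP-D3(BJ)/def2-TZVP: within that allowance; taken as it is, the barrier at B3LYP-D3(BJ)/def2-SVP misses that at B3LYP-D3(BJ)/def2-TZVP by 2.5 kcal/mol; this step is one of the 47 steps counted.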